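`CO[C:3]1=[C:8](C(F)(F)F)[N:4](C)[C:7](=[O:9])[C:5]1=O`

Notes on this one, for later. The ring has five atoms: C3, C8, N4, C7 and C5. C3 carries a methoxy group, C8 a trifluoromethyl group and N4 a methyl group. C7 and C5 are neighbouring carbonyl carbons, and O9 is bonded to C7.

As drawn: `CO[C:3]1=[C:8](C(F)(F)F)[N:4](C)[C:7](=[O:9])[C:5]1=O>>CO[C:3](/[C:8](C(F)(F)F)=[N:4]/C)=[C:5]=O.[C-:7]#[O+:9]`.

As drawn, from left to right, this step is a loss of carbon monoxide from a pyrrole-2,3-dione to an imidoylketene.

Reading the drawing: N4-C7 and C7-C5 break, so C7 leaves with O9 as carbon monoxide. N4-C8 rises to a double bond, C5-C3 rises to a double bond, and C3-C8 drops to a single bond. C5 ends as the ketene carbon, bonded to C3 and to its own oxygen.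

How high should this be, from the structures alone? The forecaster reasoned that the five-membered ring would give back only a mild amount of energy on opening. It reasoned that the amide-like N4-C7 bond should be fairly strong and that this would keep the barrier high. The forecaster reasoned that losing a carbon-carbon and a carbon-nitrogen sigma bond should roughly balance gaining the carbon monoxide triple bond and the ketene bonds. It concluded that the product side would lie slightly uphill in electronic energy.

Convention for these notes: what follows is electronic energy at ωB97M-V/def2-TZVP on geometries from B3LYP-D3(BJ)/def2-SVP in the gas phase, with each barrier counted from the reactant at its lowest located minimum, wherever nothing else is named.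

The saddle point for losing C7 shows a barrier that comes to 48.6 kcal/mol above the reactant at its lowest located minimum, in electronic energy at ωB97M-V/def2-TZVP//B3LYP-D3(BJ)/def2-SVP in the gas phase. The blind forecast of 44.0 kcal/mol for the barrier in electronic energy above the reactant at its lowest located minimum at ωB97M-V/def2-TZVP//B3LYP-D3(BJ)/def2-SVP in the gas phase proved 4.6 kcal/mol too low.

Where does the count start? One molecule goes in here, so the reactant itself serves as the zero. The path also has a minimum at its reactant end, a starting point of its own, and counting from that minimum shows a barrier that comes to 48.6 kcal/mol above the minimum at the reactant end of the path, in electronic energy at ωB97M-V/def2-TZVP//B3LYP-D3(BJ)/def2-SVP in the gas phase.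

Next question: how much hangs on the level of theory?

The barrier in electronic energy above the reactant at its lowest located minimum in the gas phase, always with the saddle point and the minima on both sides as optimised at B3LYP-D3(BJ)/def2-SVP, comes to 51.7 kcal/mol at B3LYP-D3(BJ)/def2-SVP, 49.0 kcal/mol at B3LYP/6-31G(d), 55.4 kcal/mol at PBE0-D3(BJ)/def2-TZVP, 52.2 kcal/mol at ωB97X-D/6-311+G(d,p) and 48.6 kcal/mol at ωB97M-V/def2-TZVP. Measured against the level of the geometries, going from B3LYP-D3(BJ)/def2-SVP to B3LYP/6-31G(d)//B3LYP-D3(BJ)/def2-SVP, in electronic energy in the gas phase, lowers the barrier, counted from the reactant at its lowest located minimum, by 2.7 kcal/mol. Next, going from B3LYP-D3(BJ)/def2-SVP to PBE0-D3(BJ)/def2-TZVP//B3LYP-D3(BJ)/def2-SVP, in electronic energy in the gas phase, raises the barrier, counted from the reactant at its lowest located minimum, by 3.7 kcal/mol. And going from B3LYP-D3(BJ)/def2-SVP to ωB97X-D/6-311+G(d,p)//B3LYP-D3(BJ)/def2-SVP, in electronic energy in the gas phase, moves the barrier, counted from the reactant at its lowest located minimum, by 0.5 kcal/mol: the two values count as about the same.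

Now where the step leads. The path closes on a reaction energy of 35.4 kcal/mol between the minima at the two ends of the path, in electronic energy at ωB97M-V/def2-TZVP//B3LYP-D3(BJ)/def2-SVP in the gas phase. The geometry's own level gives a reaction energy of 44.7 kcal/mol between the minima at the two ends of the path, in electronic energy at B3LYP-D3(BJ)/def2-SVP in the gas phase. The two products apart show a reaction energy of 35.1 kcal/mol between the separate, relaxed molecules of the two sides, in electronic energy at ωB97M-V/def2-TZVP//B3LYP-D3(BJ)/def2-SVP in the gas phase. The blind forecast of 8.0 kcal/mol for the reaction energy in electronic energy between the separate, relaxed molecules of the two sides at ωB97M-V/def2-TZVP//B3LYP-D3(BJ)/def2-SVP in the gas phase proved 27.1 kcal/mol too low.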